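Which bonds have to be made and broken in `C1CC([S@:3]([S:9][CH3:7])=[O:5])C1>>[CH2:7]=[S:9].C1CC([S:3][OH:5])C1`? H7-O5 has to form, and H7-C7 and S9-S3 have to break. The step drawn here, read from left to right, is a syn elimination of a thiosulfinate over five centres, giving a thiocarbonyl compound and a sulfenic acid.

What do you have on the left? One molecule, a thiosulfinate: S3 carries O5 by a double bond, S9 by a single bond, and a cyclobutyl group through one ring carbon. S9 in turn carries C7, a methyl carbon with H7 as one of its three hydrogens. And on the right? Two molecules. One is thioformaldehyde, made of C7 and S9, where C7-S9 rises to a double bond. The other is the cyclobutyl sulfenic acid, where S3-O5 drops to a single bond. H7 passes from C7 to O5. S3, a stereocentre on the left, ends with two single bonds, one to O5 and one to the ring carbon.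

Each reaction energy is taken between the separate, relaxed molecules of the two sides; the geometries come from B3LYP-D3(BJ)/def2-SVP and stay the same at both levels; the energies are electronic, in the gas phase. From B3LYP-D3(BJ)/def2-SVP to B3LYP-D3(BJ)/def2-TZVP this step's reaction energy goes from 22.5 kcal/mol to 29.4 kcal/mol, a shift of +6.9 kcal/mol. In this class, with 96 steps counted, the shift has its median at +7.0 kcal/mol; +5.5 kcal/mol to +8.2 kcal/mol holds eight of ten; this step, one of those counted, lies inside that span. On a further step of the class, the reaction energy at B3LYP-D3(BJ)/def2-TZVP is estimated as the one at B3LYP-D3(BJ)/def2-SVP plus 7.0 kcal/mol; 1.5 kcal/mol is the margin (how far that span reaches from its median); the margin is on the shift between the two levels alone, not on how accurate either level is. Worked on this step, 22.5 kcal/mol plus 7.0 kcal/mol makes 29.5 kcal/mol; at B3LYP-D3(BJ)/def2-TZVP the calculation gives 29.4 kcal/mol, 0.1 kcal/mol away, inside the margin; without the median shift the two values lie 6.9 kcal/mol apart.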